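How high is the barrier when one aromatic ring swings past its neighbour? Begin with the drawing, and keep the number for later. Case A is this one: `C1CCCC(C1)[NH:11]C(Cn1[n:1][c:4]([c:5]([n:8]1)-[c:6]1c(cc(Cl)c[cH:12]1)Cl)-[c:7]1[c:9](cc(Cl)c[cH:10]1)[Cl:3])=O`. Case B is this one: `c1([n:19][n:20](-[c:17]2[c:14](Cl)ccc[cH:18]2)[c:16](-[c:15]2ccc(Cl)cc2)c1C)-c1cn(cn1)-c1ccccc1`. The step, each time, is a turn about the bond between two aromatic rings, through the plane. What is alike at the moving part? In both molecules a chlorinated benzene ring hangs by a single bond on a five-membered ring that holds nitrogen, and a second benzene ring sits on the neighbouring ring atom. What differs there? The five-membered ring of case A holds three nitrogens, and its axis starts from a carbon, C4; the five-membered ring of case B holds two nitrogens, and its axis starts from a nitrogen, N20. Now read the neighbours of each axis. Of the four atoms beside the axis of case A, C10 bears a hydrogen, C9 bears a chlorine, N1 is bare and C5 bears an aryl ring. Around N20-C17 of case B, N19 is bare, C16 bears an aryl ring, C18 bears a hydrogen and C14 bears a chlorine. These molecules differ in more than the groups beside the axis. In case A a ring nitrogen carries a chain of one carbon and an amide, whose nitrogen holds H11 and a cyclohexyl ring. In case B a methyl group and a second five-membered ring, itself bearing a phenyl group, sit on the far side of the pyrazole.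

Where do the figures come from? The neural network potential OrbMol v2 produced the energies and coordinates. Take case A first, and ask which atoms meet. At the transition state C9 of case A faces N1 and C10 faces C5. In the form it leaves the twist of one ring against the other of case A is about 55°, at the transition state 5°, in the form it reaches about 65°. At the transition state the torsion angle C9-C7-C4-C5 of case A comes to -175°. Where C9 of case A passes N1, Cl3···N1 closes to 2.90 Å in the transition state, and at the transition state, where C10 of case A meets C5, H10···C6 is down to 2.35 Å. In the form it leaves C7-C4 of case A is 1.47 Å, at the saddle point 1.48 Å, in the form it reaches 1.47 Å. The angle C9-C7-C4 of case A moves from 123° through 125° in the transition state to 122°. Does anything else move? A turn about C5-C6 of case A comes with the motion, and the distance H11···N8 of case A moves from 3.0 Å through 3.0 Å in the transition structure to 2.3 Å. What does the passage cost? The zero is the starting minimum, in gas-phase electronic energy. Case A takes a climb of 6.0 kcal/mol to the saddle point for case A. A single starting conformer stands behind each barrier. The step of case A ends 1.8 kcal/mol above its start, which leaves a barrier of 4.2 kcal/mol for the way back of case A.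

And case B, with its axis on nitrogen? At the saddle point C16 of case B faces C18 and N19 faces C14. The twist of one ring against the other of case B reads 0° in the transition structure, against about 70° in the form it leaves and about 70° in the form it reaches. Where C16 of case B passes C18, C15···H18 closes to 2.20 Å in the transition structure. A turn about C16-C15 of case B comes with the motion. Case B demands a climb of 11.1 kcal/mol to the saddle point for case B. The potential approximates ωB97M-V/def2-TZVPD. End minus start of case B comes to 0.1 kcal/mol, and the two count as level. One saddle point was found in each molecule, and others may exist. Set the two side by side, then: how do the barriers compare? Case A passes over a barrier 5.1 kcal/mol lower than that of case B.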